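The starting material, `CO[C:6]1=[C:7](OC)[C@H:3](OC)[C:1]1=O`, is a four-membered ring ketone. C1 carries the carbonyl oxygen and is bonded in the ring to C3 and C6. C3 is the one saturated ring carbon: it bears a hydrogen and a methoxy group, and it is a stereocentre as drawn. C6 and C7 are the two ends of the ring double bond, each with a methoxy group of its own, and C7 is bonded to C3. That makes three methoxy groups in all: one on the carbon next to the carbonyl and two on the alkene.

The change can be read from the drawn reaction, `CO[C:6]1=[C:7](OC)[C@H:3](OC)[C:1]1=O>>CO[C:6](/[C:7](OC)=[CH:3]\OC)=[C:1]=O`. C1-C3 breaks. C1-C6 rises to a double bond, and C1 becomes the central carbon of a ketene. C7-C3 rises to a double bond, and C6-C7 drops to a single bond. The ring is gone and an open chain stands in its place, with the ketene at one end and the new alkene at the other.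

Both paths start from this one molecule, and the same bonds change on both. What separates them is the geometry of the new alkene. The E-alkene path ends at `CO/C=C(/OC)C(=C=O)OC`, and the Z-alkene path ends at `CO/C=C(\OC)C(=C=O)OC`.

The forecaster reasoned that the two paths would be the two directions of a single conrotatory opening. The forecaster argued that the methoxy group on C3 would turn outward on the way to the Z-alkene and inward on the way to the E-alkene. The forecaster expected that an oxygen lone pair turning inward would push its filled orbital into the electrons of the breaking bond and would destabilize the transition state. The forecaster reasoned that a lone pair turning outward would overlap with the emptying end of that bond and would stabilize the transition state. The forecaster expected that the Z-alkene path would have the lower barrier and guessed a size for the gap.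

Energies are given in electronic energy at ωB97M-V/def2-TZVP//B3LYP-D3(BJ)/def2-SVP in the gas phase, unless something else is named, and a barrier is counted from the reactant at its lowest located minimum. The blind forecast that the Z-alkene path would have the lower barrier holds: the barrier in electronic energy above the reactant at its lowest located minimum at ωB97M-V/def2-TZVP//B3LYP-D3(BJ)/def2-SVP in the gas phase on the Z-alkene path, 29.6 kcal/mol, is lower than that on the E-alkene path, 39.0 kcal/mol. On the size of the gap, the blind forecast of 4.0 kcal/mol for the gap by which the Z-alkene path would lie below the other, both barriers taken in electronic energy above the reactant at its lowest located minimum at ωB97M-V/def2-TZVP//B3LYP-D3(BJ)/def2-SVP in the gas phase, came out 5.4 kcal/mol too small.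

Setting the two paths side by side, the Z-alkene path is favoured over the E-alkene path, of the paths computed, and the barrier in electronic energy above the reactant at its lowest located minimum at ωB97M-V/def2-TZVP//B3LYP-D3(BJ)/def2-SVP in the gas phase of the Z-alkene path lies 9.4 kcal/mol below that of the E-alkene path.

Now the two products. The reaction energy in electronic energy between the separate, relaxed molecules of the two sides at ωB97M-V/def2-TZVP//B3LYP-D3(BJ)/def2-SVP in the gas phase on the E-alkene path, 17.5 kcal/mol, and that on the Z-alkene path, 18.0 kcal/mol, are about the same.

Next come the transition states themselves. Charges are IAO charges and bond orders are Wiberg bond orders in the IAO basis, at B3LYP-D3(BJ)/def2-SVP. In the calculation, the transition state is late in both paths. For the two atoms of the breaking bond, the two paths are about the same in the charge on C1 and the charge on C3, all at the transition state.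

Read at the level of the optimised geometries, the barrier in electronic energy above the reactant at its lowest located minimum at B3LYP-D3(BJ)/def2-SVP in the gas phase on the E-alkene path, 33.0 kcal/mol, is higher than that on the Z-alkene path, 23.8 kcal/mol.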